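`[H]/N=[C:4]1/C[CH:8]1[O:2][C:7](=O)O`

The ring of atoms in which the bonds change has four members at the saddle point, C4, C8, O2 and C7, in the reaction `[H]/N=[C:4]1/C[CH:8]1[O:2][C:7](=O)O>>[H]/N=[C:4](/C[CH:8]=[O:2])[C:7](=O)O`. The class of this step gathers steps that start from one molecule, drawn from two public data sets and recomputed at one level, in each of which, as here, a carbon-carbon bond forms, a carbon-carbon bond breaks, a carbon-oxygen bond breaks and a carbon-oxygen single bond becomes a double bond. The class takes in which changing bonds share an atom and leaves out all else in a structure; in size the members go up to 10 non-hydrogen atoms.

The reactant is a cyclopropane. Its three ring carbons are C4, C8 and a methylene carbon, which joins C4 to C8 by a second route beside their direct bond. C4 carries an imine outside the ring, and the nitrogen of that imine bears one hydrogen. C8 carries one hydrogen and the oxygen O2. O2 links C8 to C7, the central carbon of a carbonate group, and C7 bears in addition a carbonyl oxygen and a hydroxyl group. In the step, C4-C8 breaks and the three-membered ring opens. C7-O2 breaks, which parts the carbonate carbon from O2, and C7-C4 forms. C8-O2 rises to a double bond. The product is an open chain with no ring. C4 now bears C7 as a carboxylic acid group, and C8 is an aldehyde carbon whose carbonyl oxygen is O2.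

In this class one molecule passes through the saddle point; level, geometries and harmonic frequencies: B3LYP-D3(BJ)/def2-SVP, gas phase; both barriers count from the minimum at the reactant end of the path. At absolute zero the vibrations still hold energy, the zero-point energy; its change up to the saddle point corrects the electronic barrier. This step's barrier is 71.2 kcal/mol in electronic energy and 68.2 kcal/mol with zero-point energy: a correction of -3.0 kcal/mol. Over 101 counted steps of the class: a median correction of -3.2 kcal/mol, -4.4 kcal/mol to -2.2 kcal/mol for four in five; this step's correction lies inside that range. To estimate a further step of this class, take 3.2 kcal/mol off its electronic barrier and expect to be within 1.2 kcal/mol, as for at least four in five counted steps. Here: 71.2 kcal/mol less 3.2 kcal/mol leaves 68.0 kcal/mol, against 68.2 kcal/mol computed: 0.2 kcal/mol apart, inside the margin.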